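Let us put the step on the board and read it slowly: `c1cc(ccc1Cl)-c1s[c:4]([CH:8]O)[cH:7]c1.c1cc(S(=O)([CH:3]=[CH2:6])=O)ccc1>>c1(-c2ccc(Cl)cc2)c[cH:7][c:4]([C@@H:8](O)[CH2:6][CH:3]S(c2ccccc2)(=O)=O)s1`.

The forecaster thought at once that the radical at C8 should attack the unsubstituted terminal carbon C6 and leave a radical at C3 next to the sulfonyl group. The drawing shows an attack of a carbon radical on an alkene bearing an acceptor group. We can read the rest off the drawing. In the substrate C8 carries the hydroxyl group and the thiophene ring, and the chlorophenyl ring is joined to that thiophene. In the phenyl vinyl sulfone C3 bears the sulfur and C6 is the methylene end. One bond forms, C8-C6, and C6-C3 falls to a single bond.

The forecaster reasoned that the hydroxyl lone pair should raise the singly occupied orbital and make C8 a nucleophilic radical. It also reasoned that the sulfonyl group should lower the acceptor orbital of the alkene. That polar match would favour the addition and would give the transition state some charge-transfer character. Against this the forecaster argued that the radical was strongly delocalised over the ring system and that this stabilisation would be largely lost as C8 pyramidalised. It expected limited stabilisation of the new radical at C3 from the sulfonyl group. The step should be only moderately exothermic since a stabilised radical would be consumed. A stabilised radical of this kind should face a higher barrier than a simple alkyl radical, and the polar match should keep that barrier low. The forecaster reasoned that tightening the two partners into an ordered transition state should add a further cost in free energy to the electronic barrier. The moderate exothermicity should give a fairly early transition state, and the stabilised radical should move it slightly later than for a reactive alkyl radical. The forecaster concluded from this what length C8-C6 should have there.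

Now we turn to the calculation. Barriers count from the complex of the two partners, as gas-phase free energy (1 atm, 298 K, Grimme's treatment of low modes). The neural network potential OrbMol v2 gave both geometries and energies. Setting the two sides of the step against each other, we have a -0.2 kcal/mol reaction energy between the path's two minima. At this level, and between these minima, the step is less downhill than the forecaster expected. How high is the climb? The step costs a barrier of 17.5 kcal/mol, and the blind forecast of 10.0 kcal/mol for the barrier proved 7.5 kcal/mol too low. One conformer and arrangement of the partners was followed, and a lower one may exist.

Let us look at the bonds around the new one. The alkene bond shows a C6-C3 separation of 1.32 Å at the start of the path, a C6-C3 distance of 1.37 Å at the transition state and a C6-C3 distance of 1.48 Å at the product end. Between C8 and the ring carbon C4 we find C8-C4 of length 1.38 Å at the path's start, a C8-C4 distance of 1.44 Å at the saddle point and a C8-C4 distance of 1.51 Å at the path's end. The ring bond from C4 to C7 gives C4-C7 measuring 1.41 Å at the path's start, a C4-C7 distance of 1.37 Å at the transition state and a C4-C7 distance of 1.36 Å at the end of the path.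

That leaves the new bond, with C8-C6 measuring 1.55 Å at the product end of the path and a C8-C6 distance of 2.11 Å in the transition structure. The forecast of 2.28 Å for C8-C6 proved 0.17 Å too long. The potential was built to copy ωB97M-V with def2-TZVPD. A hydrogen bond that is not drawn joins a hydroxyl hydrogen of the substrate to a sulfonyl oxygen of the phenyl vinyl sulfone at all three points.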